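In `C[C:6]([O:3][CH2:4][C:9](F)=[CH2:2])=[S:8]>>C[C:6](=[O:3])[S:8][CH2:2][C:9](F)=[CH2:4]`, a methyl group sits on the thiocarbonyl carbon C6 and a fluorine atom on C9, the middle carbon of the allyl unit. The step drawn here, read from left to right, is a [3,3] rearrangement of an O-allylic thiono compound to the S-allylic thiolo compound, drawn as one step. On the left stands an ester of thioacetic acid with a fluorinated allyl group on oxygen: C6 is double-bonded to S8 and singly bonded to O3, O3 is bonded to the methylene carbon C4, and C4 is joined to C9, which carries the double bond to the terminal methylene carbon C2. On the right stands an ester of the same acid with the fluorinated allyl group on sulfur, in which C6 is a carbonyl carbon, double-bonded to O3 and singly bonded to S8. S8-C2 is the new bond on the product side, and O3-C4 is gone. C6-O3 rises to a double bond and S8-C6 drops to a single bond. C4-C9 rises to a double bond, and C9-C2 drops to a single bond. A reaction energy is the difference between the reactant and the product, each at its lowest located minimum; one set of geometries, optimised at B3LYP-D3(BJ)/def2-SVP, serves both levels; the comparison is of electronic energies in the gas phase. From B3LYP-D3(BJ)/def2-SVP to ωB97M-V/def2-TZVP this step's reaction energy goes from -13.0 kcal/mol to -14.1 kcal/mol; the shift is -1.1 kcal/mol. In this class, with 344 steps counted, the median shift is -1.3 kcal/mol and eight of ten fall between -1.9 kcal/mol and -0.8 kcal/mol; this step, one of those counted, lies inside that span. As to a further step of the class, the class's rule gives its reaction energy at ωB97M-V/def2-TZVP as the one at B3LYP-D3(BJ)/def2-SVP less 1.3 kcal/mol, allowing 0.6 kcal/mol, as far as that span reaches from the median; that margin is on the change of level alone. Worked on this step, -13.0 kcal/mol less 1.3 kcal/mol makes -14.3 kcal/mol, against -14.1 kcal/mol at ωB97M-V/def2-TZVP, 0.2 kcal/mol away, inside the margin.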